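The question: `[CH2:12]=[CH:10][CH2:5][O:3][c:11]1[cH:4][cH:9][c:2](-c2ccccc2Cl)[cH:1][cH:13]1` can rearrange through a chair or a boat transition state, so which path has the lower barrier, and which geometry goes with it? As drawn, the ring carbon C11 carries the oxygen O3, and O3 carries an allyl chain of C5, C10 and C12, with its double bond between C10 and C12. Next to C11 stands C4, a ring carbon that bears hydrogen only. Opposite C11 in the ring, C2 carries a chlorophenyl group. The labelled reaction is `Clc1ccccc1-[c:2]1[cH:9][cH:4][c:11]([O:3][CH2:5][CH:10]=[CH2:12])[cH:13][cH:1]1>>Clc1ccccc1[C:2]1=[CH:9][C@H:4]([CH2:12][CH:10]=[CH2:5])[C:11](=[O:3])[CH:13]=[CH:1]1`. C4-C12 forms and O3-C5 breaks, and the allyl chain moves from O3 to C4, attaching through C12. C11-O3 rises to a double bond, C5-C10 rises to a double bond and C10-C12 drops to a single bond. In the ring, C4-C11 and C4-C9 drop to single bonds and C9-C2 rises to a double bond.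

Both paths change these same bonds, and they go by the names chair and boat. The chair path leads to `[CH2:5]=[CH:10][CH2:12][C@H:4]1[CH:9]=[C:2](c2ccccc2Cl)[CH:1]=[CH:13][C:11]1=[O:3]` and the boat path to `[CH2:5]=[CH:10][CH2:12][C@@H:4]1[CH:9]=[C:2](c2ccccc2Cl)C=C[C:11]1=[O:3]`, two products that are mirror images, but the hand drawn is arbitrary, as each path gives both enantiomers. In each, the six atoms C4, C11, O3, C5, C10 and C12 form the ring of the transition state, and the name says whether they lie roughly as in the chair or the boat form of cyclohexane.

The forecaster reasoned that the bare allyl chain and the distant chlorophenyl group would bias neither shape. The forecaster expected that the intrinsic preference of the six-membered array would decide the matter. It argued that the chair would keep the two allylic fragments staggered and would avoid the eclipsing that the boat would carry. It reasoned that the ring tether should flatten the array and should narrow the chair-boat difference. The forecaster expected that the chair path would have the lower barrier, and it guessed a figure for the gap.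

Throughout, the level is ωB97M-V/def2-TZVP//B3LYP-D3(BJ)/def2-SVP in the gas phase, the energies are given in electronic energy and a barrier is counted from the reactant at its lowest located minimum, unless something else is named. The blind forecast that the chair path would have the lower barrier holds: the barrier in electronic energy above the reactant at its lowest located minimum at ωB97M-V/def2-TZVP//B3LYP-D3(BJ)/def2-SVP in the gas phase on the boat path, 44.5 kcal/mol, is higher than that on the chair path, 39.8 kcal/mol. Concerning the size of that gap, the blind forecast of 3.0 kcal/mol for the gap by which the chair path would lie below the other, both barriers taken in electronic energy above the reactant at its lowest located minimum at ωB97M-V/def2-TZVP//B3LYP-D3(BJ)/def2-SVP in the gas phase, came out 1.7 kcal/mol too small, which counts as a hit.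

The next question is how each transition state is built. By bond order is meant the Wiberg bond order in the IAO basis, at B3LYP-D3(BJ)/def2-SVP. The chair path shows 2.21 Å for C4-C12 and 2.15 Å for O3-C5 at the chair transition state. At the chair transition state, C4-C12 is less advanced than O3-C5. The boat path shows 2.28 Å for C4-C12 and 2.23 Å for O3-C5 at the boat transition state. O3-C5 is further along than C4-C12 at the boat transition state. The transition state is central in both paths. The two paths are about the same in the share of its change in bond order that C4-C12 has made and the share of its change in bond order that O3-C5 has made, all at the transition state.

In the calculation, the barrier in electronic energy above the reactant at its lowest located minimum at ωB97M-V/def2-TZVP//B3LYP-D3(BJ)/def2-SVP in the gas phase of the chair path lies 4.7 kcal/mol below that of the boat path, and the chair path is favoured over the boat path, of the paths computed. For comparison, the barrier in electronic energy above the reactant at its lowest located minimum at B3LYP-D3(BJ)/def2-SVP in the gas phase on the chair path, 33.6 kcal/mol, is lower than that on the boat path, 36.8 kcal/mol. At the product end of each path, the reaction energy in electronic energy between the reactant and the product, each at its lowest located minimum at ωB97M-V/def2-TZVP//B3LYP-D3(BJ)/def2-SVP in the gas phase on the boat path, 8.5 kcal/mol, and that on the chair path, 8.5 kcal/mol, are about the same.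

Set side by side, C4-C12 at the boat transition state, 2.28 Å, is longer than that bond at the chair transition state, 2.21 Å. For the other drawn change, O3-C5 at the chair transition state, 2.15 Å, is shorter than that bond at the boat transition state, 2.23 Å. Does the C4-C12 distance at the transition state go along with the barrier? In this pair the lower barrier in electronic energy above the reactant at its lowest located minimum at ωB97M-V/def2-TZVP//B3LYP-D3(BJ)/def2-SVP in the gas phase goes with the shorter C4-C12 distance at the transition state.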